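`COC(OC)/[C:4]([CH3:9])=[CH:1]/[C:6](C)=[O:3]`

Let us start with what the drawing gives us. C4 carries a dimethoxymethyl group and a methyl group, whose carbon is C9, and C4 is joined by a double bond to C1. C1 is bonded to C6, and C6 carries a second methyl group and the carbonyl oxygen O3. On the board we write the step: `COC(OC)/[C:4]([CH3:9])=[CH:1]/[C:6](C)=[O:3]>>COC(OC)[C:4](=[CH2:9])/[CH:1]=[C:6](/C)[OH:3]`. H9 moves from C9 to O3: H9-O3 forms and H9-C9 breaks. Along the chain, C9-C4 rises to a double bond, C4-C1 drops to a single bond, C1-C6 rises to a double bond and C6-O3 drops to a single bond. As drawn, from left to right, this step is a [1,5] sigmatropic shift of hydrogen from a methyl group, cis to the carbonyl group, to the oxygen of an enone or enal, giving a dienol.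

We take up the forecaster's reasoning while the board still holds only structures. The forecaster reasoned that no intermediate would be reasonable here. It expected the hydrogen to cross in one motion through one transition state, so the path should run in a single stage. The forecaster judged that the carbon-hydrogen bond should lengthen as the oxygen-hydrogen bond forms, and that neither change should run clearly ahead of the other. The forecaster reasoned that the dienol would give up the strong carbonyl bond, so the step should be uphill. The forecaster concluded that such a step should have a late transition state, with the hydrogen already toward the oxygen and the carbon-carbon double bonds largely reorganised. The forecaster mistook C9, which is allylic, for an unactivated carbon, and thought that a hydrogen leaving it for a carbonyl oxygen would give up part of the conjugation at the transition state, and that this would add to the barrier.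

Now we walk the path with the calculation in hand, and two conventions come with it. Unless something else is named, barriers are counted from the minimum at the reactant end of the path and given in electronic energy, in the gas phase, at B3LYP-D3(BJ)/def2-SVP. Alongside that, the bond orders are of Wiberg's kind, in the IAO basis. We keep our eyes on H9 and on its two neighbours C9 and O3: the point at 2% of the stretch of the path in which the bonds change has an electronic energy at B3LYP-D3(BJ)/def2-SVP in the gas phase of 10.5 kcal/mol above the minimum at the reactant end of the path, with 1.88 Å for H9-O3 (bond order 0.04), 1.10 Å for H9-C9 (0.88).

Where does the transition state lie? The transition state lies at 45% of the stretch of the path in which the bonds change. How high is the climb to it? The calculation gives a 30.1 kcal/mol barrier at ωB97M-V/def2-TZVP//B3LYP-D3(BJ)/def2-SVP in the gas phase, in electronic energy, above the minimum at the reactant end of the path. Beside it stands a 27.7 kcal/mol barrier at B3LYP-D3(BJ)/def2-SVP in the gas phase, in electronic energy, above the minimum at the reactant end of the path. The blind forecast of 38.0 kcal/mol for the barrier in electronic energy above the minimum at the reactant end of the path at B3LYP-D3(BJ)/def2-SVP in the gas phase turned out 10.3 kcal/mol too high.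

Do the two bonds at H9 change together or one after the other? H9-C9 and H9-O3 are about equally far along at the transition state. Along the stretch, H9-O3 reaches half of its change at 45% of the stretch of the path in which the bonds change, and H9-C9 reaches half of its change at 43% of that stretch. On the sequence of the bonds: the blind forecast that the two bonds would change together along the path is left without a verdict here. For the place of the saddle point on the path, the blind forecast that the transition state would be late does not hold: the two forming and breaking bonds have made 52% of their change in bond order at the transition state, on average: by that measure (under 40% early, over 60% late) it is central; where it lies on the way, in per cent of the stretch, is another measure. And the overall shape of the path: the blind forecast that the path would run in one stage holds: the path runs in one stage.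

Beyond the saddle point we return to H9, O3 and C9: the point at 75% of the stretch of the path in which the bonds change has an electronic energy at B3LYP-D3(BJ)/def2-SVP in the gas phase of 17.3 kcal/mol above the minimum at the reactant end of the path, with 0.99 Å for H9-O3 (bond order 0.73), 1.73 Å for H9-C9 (0.11). At 75% of that stretch the path is not yet at its end: the energy there lies 7.7 kcal/mol above the minimum at the product end of the path. The step comes out with a 9.6 kcal/mol reaction energy at B3LYP-D3(BJ)/def2-SVP in the gas phase, in electronic energy, between the minima at the two ends of the path.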